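Start with what the drawing fixes. `COC(=O)C[N+:2](=[CH2:7])[O-:1].COC[CH:9]=[CH2:3]>>COC[C@@H:9]1[CH2:7][N:2](CC(=O)OC)[O:1][CH2:3]1` is the methoxymethyl member: the nitrone `[CH2:7]=[N+:2]([O-:1])CC(=O)OC` adds across the alkene `[CH2:3]=[CH:9]COC`. Two bonds form, C7-C9 and O1-C3, and a ring of five atoms closes through N2, O1, C3, C9 and C7. N2 carries the ester-bearing arm, and that arm is common to both reactions. The cyclopropyl member takes the same nitrone and replaces the alkene by `[CH2:3]=[CH:9]C1CC1`, giving `COC(=O)C[N:2]1[CH2:7][C@H:9](C2CC2)[CH2:3][O:1]1`. Only the group on C9 differs. C9 gains one of the two new bonds, so the change stands directly on a reacting atom.

What did the structures alone suggest before any number was known? The forecaster reasoned that the bent bonds of the cyclopropyl ring would conjugate with the adjacent double bond much as a vinyl group would. It reasoned that this would raise the occupied frontier orbital of the alkene and spread any partial cationic or radical character at C9. The forecaster expected the methoxymethyl group to stay out of conjugation and to leave the alkene close to propene in reactivity. The forecaster concluded that the cyclopropyl member would have the lower barrier by a clear margin.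

Unless something else is named, an energy here is an electronic energy at ωB97M-V/def2-TZVP on geometries from B3LYP-D3(BJ)/def2-SVP in the gas phase and a barrier is counted from the separated molecules. The blind forecast that the cyclopropyl member would have the lower barrier does not hold: the barrier in electronic energy above the separated molecules at ωB97M-V/def2-TZVP//B3LYP-D3(BJ)/def2-SVP in the gas phase for the cyclopropyl member, 13.8 kcal/mol, is higher than that for the methoxymethyl member, 9.9 kcal/mol. On the size of the gap, the blind forecast of 1.5 kcal/mol for the gap by which the cyclopropyl member would lie below the other, both barriers taken in electronic energy above the separated molecules at ωB97M-V/def2-TZVP//B3LYP-D3(BJ)/def2-SVP in the gas phase, came out 5.4 kcal/mol too large. In the calculation, taken from one member to the other, the barrier in electronic energy above the separated molecules at ωB97M-V/def2-TZVP//B3LYP-D3(BJ)/def2-SVP in the gas phase of the methoxymethyl member lies 3.9 kcal/mol below that of the cyclopropyl member.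

A sceptic now wants to see each transition state. In each member the reacting atoms form a ring of five atoms, and each transition state is endo. The bond orders are of Wiberg's kind, in the IAO basis and the charges are IAO charges, at B3LYP-D3(BJ)/def2-SVP. Do the two new bonds or the charges at their ends differ between the members? The two members are about the same in the C7-C9 distance, the O1-C3 distance, the charge on C7, the charge on O1 and the charge on C3, all at the transition state. And how far along the path does the saddle point come? The transition state is early in both members.

What of C9 itself, the atom that carries the group? Here the optimised structures show that the charge on C9 at the transition state of the cyclopropyl member, -0.16 e, is more positive than that at the transition state of the methoxymethyl member, -0.20 e.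

Where does the step end? Computed over the whole step, the reaction energy in electronic energy between the separate, relaxed molecules of the two sides at ωB97M-V/def2-TZVP//B3LYP-D3(BJ)/def2-SVP in the gas phase for the cyclopropyl member, -34.5 kcal/mol, is higher than that for the methoxymethyl member, -36.6 kcal/mol.

And if the energies are taken at the level that supplied the geometries? There, the barrier in electronic energy above the separated molecules at B3LYP-D3(BJ)/def2-SVP in the gas phase for the methoxymethyl member, 3.9 kcal/mol, is lower than that for the cyclopropyl member, 8.2 kcal/mol.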